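In `CCC[C:1](=[O:5])[SiH2:6]C>>CCC[C:1][O:5][SiH2:6]C`, the bond Si6-O5 has to be made and the bond Si6-C1 has to be broken. As drawn, from left to right, this step is a 1,2-shift of silicon from carbon to oxygen in an acylsilane. C1 starts out bonded to the propyl chain, to O5 and to Si6, and Si6 carries a methyl group and two hydrogens. As drawn, C1 ends up bonded to the chain and to O5 alone, and C1-O5 drops to a single bond.

The saddle point between these two structures and the minima on both sides were optimised at B3LYP-D3(BJ)/def2-SVP, and every other level taken up below is a single point on those structures. How high does the saddle point stand above the reactant? What reaction energy separates the two ends of the step? How far do these numbers differ from one level to the next?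

For what comes next, here the level is B3LYP-D3(BJ)/def2-SVP in the gas phase, energies are told in electronic energy and a barrier is measured from the reactant at its lowest located minimum, save where something else is named. Starting from the geometry's own level, the calculation gives a 37.2 kcal/mol barrier above the reactant at its lowest located minimum, in electronic energy at B3LYP-D3(BJ)/def2-SVP in the gas phase. For the two ends of the step, the same structures yield a reaction energy of 33.5 kcal/mol between the reactant and the product, each at its lowest located minimum, in electronic energy at B3LYP-D3(BJ)/def2-SVP in the gas phase.

The first single point keeps the basis set of the optimisation and comes to a 36.8 kcal/mol barrier above the reactant at its lowest located minimum, in electronic energy at B3LYP/def2-SVP//B3LYP-D3(BJ)/def2-SVP in the gas phase. Its counterpart for the ends of the step is a reaction energy of 32.2 kcal/mol between the reactant and the product, each at its lowest located minimum, in electronic energy at B3LYP/def2-SVP//B3LYP-D3(BJ)/def2-SVP in the gas phase. Going from B3LYP-D3(BJ)/def2-SVP to B3LYP/def2-SVP//B3LYP-D3(BJ)/def2-SVP, in electronic energy in the gas phase, moves the barrier, counted from the reactant at its lowest located minimum, by 0.4 kcal/mol: the two values count as about the same.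

Next comes a 33.0 kcal/mol barrier above the reactant at its lowest located minimum, in electronic energy at M06-2X/6-31G(d)//B3LYP-D3(BJ)/def2-SVP in the gas phase. The ends of the step come with a reaction energy of 30.2 kcal/mol between the reactant and the product, each at its lowest located minimum, in electronic energy at M06-2X/6-31G(d)//B3LYP-D3(BJ)/def2-SVP in the gas phase. Going from B3LYP-D3(BJ)/def2-SVP to M06-2X/6-31G(d)//B3LYP-D3(BJ)/def2-SVP, in electronic energy in the gas phase, lowers the barrier, counted from the reactant at its lowest located minimum, by 4.2 kcal/mol.

The last two single points share one functional and differ in basis set. The first of them gives a 36.9 kcal/mol barrier above the reactant at its lowest located minimum, in electronic energy at ωB97X-D/6-311+G(d,p)//B3LYP-D3(BJ)/def2-SVP in the gas phase. The ends of the step come with a reaction energy of 33.0 kcal/mol between the reactant and the product, each at its lowest located minimum, in electronic energy at ωB97X-D/6-311+G(d,p)//B3LYP-D3(BJ)/def2-SVP in the gas phase. Going from B3LYP-D3(BJ)/def2-SVP to ωB97X-D/6-311+G(d,p)//B3LYP-D3(BJ)/def2-SVP, in electronic energy in the gas phase, moves the barrier, counted from the reactant at its lowest located minimum, by 0.3 kcal/mol: the two values count as about the same.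

The second of them yields a 32.8 kcal/mol barrier above the reactant at its lowest located minimum, in electronic energy at ωB97X-D/def2-TZVP//B3LYP-D3(BJ)/def2-SVP in the gas phase. For the ends of the step it has a reaction energy of 30.1 kcal/mol between the reactant and the product, each at its lowest located minimum, in electronic energy at ωB97X-D/def2-TZVP//B3LYP-D3(BJ)/def2-SVP in the gas phase. Going from B3LYP-D3(BJ)/def2-SVP to ωB97X-D/def2-TZVP//B3LYP-D3(BJ)/def2-SVP, in electronic energy in the gas phase, lowers the barrier, counted from the reactant at its lowest located minimum, by 4.4 kcal/mol.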